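All the forecaster could see was the pair of structures, the bonds that change, the level and the medium; it could see no number of the calculation. The step as drawn is `c1cncc(S[C:2]([O:7][CH2:3][CH:1]=[CH2:8])=[S:9])c1>>c1cncc(S[C:2](=[O:7])[S:9][CH2:8][CH:1]=[CH2:3])c1`. As drawn, from left to right, this step is a concerted [3,3] rearrangement of an O-allylic thiono compound to the S-allylic thiolo compound.

Which atoms take part? On the left, C2 carries S9 by a double bond, O7 by a single bond, and a further sulfur that bears the pyridine ring. O7 is joined to C3, C3 to C1, and C1 to C8 by a double bond. S9-C8 forms and O7-C3 breaks. C1-C8 drops to a single bond, and C3-C1 rises to a double bond. At the thiocarbonyl carbon, C2-O7 rises to a double bond, and S9-C2 drops to a single bond. The reacting atoms form a ring of six atoms: S9, C2, O7, C3, C1 and C8. At the saddle point they lie roughly as in the boat form of cyclohexane.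

How high should the climb be? The forecaster judged that the boat should suffer eclipsing along the allyl carbons. It mistakenly took S9 and O7 to lie over one another, and reasoned that this should add a weak repulsion; in fact both are bonded to C2, and it is C2 and C1 that face one another across the boat. The forecaster concluded that these costs would go into its figure for the barrier.

Where on the path should the transition state stand? The forecaster reasoned that the product should lie well below the reactant, since oxygen should make the better double bond to carbon. It reasoned that this strong downhill character should pull the transition state toward the reactant side. The forecaster concluded that the transition state would be early.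

How long should the two changing bonds be at that point? The forecaster expected O7-C3 to be stretched well beyond a normal single bond. It expected S9-C8 to stay long, since that bond should be longer in the product and should form late in a downhill process.

What does the calculation give for the energy of the whole step? The level is ωB97X-D/def2-TZVP//B3LYP-D3(BJ)/def2-SVP in the gas phase and the energies are given in free energy (harmonic, 1 M), unless something else is named; a barrier is counted from the reactant at its lowest located minimum. The step comes with a -15.4 kcal/mol reaction energy in free energy (harmonic, 1 M) between the separate, relaxed molecules of the two sides at ωB97X-D/def2-TZVP//B3LYP-D3(BJ)/def2-SVP in the gas phase.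

How high is the barrier on the way there? The barrier in free energy (harmonic, 1 M) above the reactant at its lowest located minimum in the gas phase, always with the saddle point and the minima on both sides as optimised at B3LYP-D3(BJ)/def2-SVP, comes to 24.0 kcal/mol at B3LYP-D3(BJ)/def2-SVP, 22.6 kcal/mol at B3LYP-D3(BJ)/6-31G(d), 30.6 kcal/mol at M06-2X/def2-TZVP, 26.1 kcal/mol at PBE0-D3(BJ)/def2-TZVP and 29.4 kcal/mol at ωB97X-D/def2-TZVP. The blind forecast of 30.5 kcal/mol for the barrier in free energy (harmonic, 1 M) above the reactant at its lowest located minimum at ωB97X-D/def2-TZVP//B3LYP-D3(BJ)/def2-SVP in the gas phase came out 1.1 kcal/mol too high, which counts as a hit.

What happens to the bond that breaks? The path opens with O7-C3 measuring 1.45 Å at the reactant end of the path. The optimised saddle point has O7-C3 measuring 1.90 Å at the transition state. The forecast of 2.05 Å for O7-C3 came out 0.15 Å too long, which counts as a hit.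

And the bond that forms? The path closes with S9-C8 measuring 1.85 Å at the product end of the path. The saddle point has S9-C8 measuring 2.65 Å at the transition state. The forecast of 2.55 Å for S9-C8 came out 0.10 Å too short, which counts as a hit.

For what comes next, charges are IAO charges and bond orders are Wiberg bond orders in the IAO basis, at B3LYP-D3(BJ)/def2-SVP. What does the electron count look like at the saddle point, and where does that place it on the path? The structure there has S9-C8 with a bond order of 0.27 at the transition state and O7-C3 with a bond order of 0.42. Around the ring stand C2-O7 with a bond order of 1.45 and S9-C2 with a bond order of 1.40, then C3-C1 with a bond order of 1.34 and C1-C8 with a bond order of 1.58. On O7, the calculation sets a charge of -0.29 e on O7 at the reactant end of the path beside a charge of -0.38 e on O7 at the transition state. On the allyl end, the pair is a charge of -0.26 e on C8 at the reactant end of the path and a charge of -0.18 e on C8 at the transition state. The path has a single stage. S9-C8 has covered 28% of the way to its product bond order at the transition state. O7-C3 has covered 52% of the way to its product bond order. The two forming and breaking bonds have made 40% of their change in bond order on average. The blind forecast that the transition state would be early does not hold: the transition state is central.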